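Which bonds change in `COC(=O)[C:2]1=[C:4](c2ccc([N+](=O)[O-])cc2)[CH2:8][C:1](=[O:6])[CH2:3]1>>COC(=O)[C:2]([C:4](c1ccc([N+](=O)[O-])cc1)=[CH2:8])=[CH2:3].[C-:1]#[O+:6]`, how is the barrier of this step corrected, and what margin does that leave for a further step of its class? The bonds to be broken are C8-C1 and C3-C1; the bonds to be made are added bonds between atoms already joined, C8-C4 and C2-C3. The step drawn here, read from left to right, is a cheletropic loss of carbon monoxide from a cyclic ketone to a diene. The reactant is a ring of five carbon atoms, running C1, C3, C2, C4, C8 and back to C1. C1 is the ketone carbon and carries O6 by a double bond. Its two ring neighbours, C3 and C8, are methylene groups, each bearing two hydrogens. C2 and C4 share the ring's carbon-carbon double bond. On the side of C3, C2 bears a methyl ester group through its carbonyl carbon; on the side of C8, C4 bears a para-nitrophenyl ring. C1 and O6 leave as one molecule, carbon monoxide, in which C1 has O6 as its sole neighbour. C1-O6 is drawn there as a triple bond, with a formal negative charge on C1 and a formal positive charge on O6. In the open-chain product, C8-C4 and C2-C3 each rise to a double bond, and C4-C2 drops to a single bond between them. C3 and C8 are now the terminal methylene ends of the diene. In this class one molecule passes through the saddle point; its barriers here are measured from the reactant at its lowest located minimum, at B3LYP-D3(BJ)/def2-SVP, on that level's own geometries and harmonic frequencies, the gas ideal at 1 atm, 298.15 K. To the electronic barrier are added the changes in zero-point energy and thermal enthalpy and the entropy term, which is minus the temperature times the change in entropy. A correction of -2.8 kcal/mol leads from this step's barrier of 54.1 kcal/mol in electronic energy to 51.3 kcal/mol in free energy. By itself the entropy term is -0.8 kcal/mol: on one molecule's way to the saddle point, translation and nearly all rotation stay as they were. -3.0 kcal/mol is the median correction over 386 of the class's steps, and -3.6 kcal/mol to -2.4 kcal/mol holds four in five of them; the step told here lies inside that range. To estimate a further step of this class, take 3.0 kcal/mol off its electronic barrier and expect to be within 0.6 kcal/mol, as for at least four in five counted steps. The rule's answer for this step is 51.1 kcal/mol, the calculated barrier 51.3 kcal/mol; they part by 0.2 kcal/mol: inside the margin.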